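For `COC(=O)C[C:3]1=[CH:8][CH:1]=[CH:7][C@:4]1(C)[C:9](=O)OC>>COC(=O)C[C:3]1=[C:4](C)[C@@H:7]([C:9](=O)OC)[CH:1]=[CH:8]1`, the bonds to settle are these: C9-C7 has to be made and C9-C4 has to be broken. The step drawn here, read from left to right, is a [1,5]-sigmatropic shift of an acyl group around a cyclopentadiene ring.

Now the reactant, atom by atom. Its ring has five carbons, which run C3, C8, C1, C7, C4 and back to C3. Two double bonds lie in that ring, C8-C3 and C7-C1, and the single bond C1-C8 joins them. C4 is the one saturated ring carbon. Its four neighbours are C3, C7, a methyl carbon and C9, and it is the stereocentre of the reactant. C9 is the carbonyl carbon of a methyl ester, and this ester group is the acyl group that changes its place. C3 carries a side chain: a methylene group ending in a second methyl ester. None of the bonds in that chain changes. C8, C1 and C7 each carry one hydrogen. C4 and C7 are direct neighbours in the ring, so C9 ends up on the ring carbon next to the one it started from.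

The ring's double bonds change as well: C4-C3 rises to a double bond, C8-C3 drops to a single bond, C1-C8 rises to a double bond, and C7-C1 drops to a single bond. In the product, `COC(=O)C[C:3]1=[C:4](C)[C@@H:7]([C:9](=O)OC)[CH:1]=[CH:8]1`, C7 is the saturated ring carbon and the new stereocentre, bearing one hydrogen and the ester group through C9. C4 is now a doubly bonded ring carbon bearing only its methyl group as a substituent.

Geometries from B3LYP-D3(BJ)/def2-SVP; on them electronic energies in the gas phase, barriers from the reactant at its lowest located minimum. This step's barrier is 27.1 kcal/mol at B3LYP/def2-SVP and 28.6 kcal/mol at B3LYP-D3(BJ)/def2-SVP: it moves by +1.5 kcal/mol. Eight of ten of the 136 steps of its class computed alike show a move between -0.3 kcal/mol and +1.2 kcal/mol, with a median of +0.4 kcal/mol: this step lies over the upper end of that span. Between B3LYP/def2-SVP and B3LYP-D3(BJ)/def2-SVP the class's median move is small, +0.4 kcal/mol: on a next step of this class computed alike it is the allowance that counts: 0.8 kcal/mol around the barrier at B3LYP/def2-SVP with the median added, as in eight of ten or more of these steps. For this step the sum did not come within the allowance: 27.5 kcal/mol, 1.1 kcal/mol from its barrier at B3LYP-D3(BJ)/def2-SVP; taken as it is, the barrier at B3LYP/def2-SVP misses that at B3LYP-D3(BJ)/def2-SVP by 1.5 kcal/mol; this step is one of the 136 steps counted.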